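The first thought on seeing `CCC(=O)[C@H:7]([CH:1]=[CH2:6])[N+:5](C)(C)[O-:2]>>CCC(=O)/[CH:7]=[CH:1]\[CH2:6][O:2][N:5](C)C` would be that everything happens in one move. The step drawn here, read from left to right, is a [2,3]-Meisenheimer rearrangement of an allylic amine oxide. The drawn structures show what has to change. In the reactant, C7 carries the ketone group, the vinyl group made of C1 and C6, and the nitrogen N5. N5 bears a positive formal charge, two methyl groups and the negatively charged oxygen O2. In the product, O2 sits between N5 and C6, N5 keeps its two methyl groups, and the ketone group stays on C7. The new bond C6-O2 forms and C7-N5 breaks. C6-C1 drops to a single bond, and C1-C7 rises to a double bond.

The forecaster expected the ketone group to lower the barrier relative to a plain allylic amine oxide. It reasoned that C7 would take on partial anionic or radical-like character as the bond to N5 loosened, and that the adjacent carbonyl would stabilize that character. The forecaster argued that the new double bond would end up conjugated with the same carbonyl, and that this should be felt already at the transition state. The forecaster assumed that the two methyl groups would help the step along as the nitrogen became a planar amine, but it was mistaken about that shape, since the product's hydroxylamine nitrogen is pyramidal. Against these gains, the s-cis arrangement should cost a little. The forecaster inferred a value for the barrier from this balance.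

The geometry came next in the same reasoning. The forecaster expected a fairly synchronous transition state. The forecaster pictured C7-N5 stretched and C6-O2 partly made, and it guessed a length for each. The forecaster concluded that both partial bonds would stand near their midpoints, and that the transition state would be central.

The calculation takes up these questions one at a time, beginning with the energies. For these, unless something else is named, barriers are counted from the reactant at its lowest located minimum and given in free energy (harmonic, 1 atm), in the gas phase, at ωB97M-V/def2-TZVP//B3LYP-D3(BJ)/def2-SVP. The balance of the whole step comes to a reaction energy of -15.7 kcal/mol between the reactant and the product, each at its lowest located minimum, in free energy (harmonic, 1 atm) at ωB97M-V/def2-TZVP//B3LYP-D3(BJ)/def2-SVP in the gas phase. The climb to the saddle point comes out as a 17.3 kcal/mol barrier above the reactant at its lowest located minimum, in free energy (harmonic, 1 atm) at ωB97M-V/def2-TZVP//B3LYP-D3(BJ)/def2-SVP in the gas phase. The blind forecast of 19.0 kcal/mol for the barrier in free energy (harmonic, 1 atm) above the reactant at its lowest located minimum at ωB97M-V/def2-TZVP//B3LYP-D3(BJ)/def2-SVP in the gas phase lies 1.7 kcal/mol over the calculated value and counts as a hit.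

The optimised transition state is s-cis: the carbonyl group on C7 has its oxygen on the same side of its bond to C7 as the forming double bond C1-C7. Next come the distances, beginning with the bond that breaks. The calculation has C7-N5 measuring 1.62 Å at the reactant end of the path and C7-N5 measuring 1.90 Å at the transition state. The forecast of 2.15 Å for C7-N5 is 0.25 Å longer than the calculated value. The bond that forms has C6-O2 measuring 1.43 Å at the product end of the path, against C6-O2 measuring 2.70 Å at the transition state. The forecast of 2.05 Å for C6-O2 is 0.65 Å shorter than the calculated value.

How far have the bonds come at the saddle point? Distances alone leave that open, and bond orders give a scale for it. Here, by bond order is meant the Wiberg bond order in the IAO basis, by charge the IAO charge, at B3LYP-D3(BJ)/def2-SVP. The two bonds that are made and broken show C6-O2 with a bond order of 0.09 at the transition state and C7-N5 with a bond order of 0.54. The two carbon-carbon bonds between them show C1-C7 with a bond order of 1.13 and C6-C1 with a bond order of 1.83. As a share of the whole path, C6-O2 has made 6% of its change in bond order. In the same terms, C7-N5 has made 32% of its change in bond order. At the transition state, C6-O2 is less advanced than C7-N5. The transition state is thus less synchronous than the forecaster expected. On average the two forming and breaking bonds stand at 19% of their change in bond order at the transition state. The blind forecast that the transition state would be central does not hold: the saddle point is early.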